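Note to self on the group shift in `[H]/N=C(/CC)C(C)[C-]=[NH2+]`. What the forecaster could see: the two drawn structures, the list of bonds that change, the level and the medium. What it could not see: any number from the calculation.

The structures first. With labels the reactant is `[H]/N=[C:9](/CC)[CH:3](C)[C-:4]=[NH2+:2]` and the product is `[H]/N=[C:9](CC)\[C:4]([NH2:2])=[CH:3]/C`. C4 is drawn with a negative formal charge, N2 with a positive one, and the molecule is neutral overall. C9 is the imine carbon that bears the ethyl group, and in the reactant it sits on C3, the carbon with the methyl group. In the product it sits on C4. That means C9-C4 forms and C9-C3 breaks. As drawn, C4-N2 drops to a single bond and C4-C3 rises to a double bond. C9, C3 and C4 make a ring of three atoms at the transition state.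

Now the forecast. The forecaster pictured C4 as a carbene carbon with a lone pair, and it reasoned that N2 feeds its own lone pair into the empty orbital there. The forecaster argued that this donation would leave the migrating carbon a poorer orbital to slide into, so the climb should be above that of a plain alkyl carbene. Against that, it reasoned that a migrating carbon with a pi system and a nitrogen next to it could bridge C3 and C4 with some ease, and that the methyl group on C3 would give an extra push to the pair left behind. Weighing both sides, the forecaster guessed a value for the climb. For the geometry, the forecaster expected C9 to bridge the two carbons in a triangle. It reasoned that a strongly product-favouring step from a stabilised carbene should give neither an early nor a late saddle point. The forecaster expected the breaking bond to be stretched and the forming bond to be still the longer one of the two, and it judged that such a roughly symmetric bridge would be central.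

Then the calculation, geometry before energy. The calculation gives lengths of 1.75 Å for C9-C4 and 1.82 Å for C9-C3 at the transition state. On the side-by-side view, C9-C4 at the transition state, 1.75 Å, is shorter than C9-C3, 1.82 Å. The end points for reference are C9-C3 at 1.54 Å at the reactant end of the path and C9-C4 at 1.50 Å at the product end of the path. A word on terms: by bond order is meant the Wiberg bond order in the IAO basis, by charge the IAO charge, at B3LYP-D3(BJ)/def2-SVP. The bridging carbon shows a C9-C4 bond order of 0.59 at the transition state and a C9-C3 bond order of 0.53. As for the progress, on average the two forming and breaking bonds stand at 51% of their change in bond order. The saddle point has a single imaginary frequency of 570i cm-1, and the path runs in one stage.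

For the energies, the level is ωB97M-V/def2-TZVP//B3LYP-D3(BJ)/def2-SVP in the gas phase and the energies are given in electronic energy, unless something else is named; a barrier is counted from the minimum at the reactant end of the path. The calculation gives a 32.1 kcal/mol barrier in electronic energy above the minimum at the reactant end of the path at ωB97M-V/def2-TZVP//B3LYP-D3(BJ)/def2-SVP in the gas phase. Across the whole step it gives a reaction energy of -30.8 kcal/mol in electronic energy between the minima at the two ends of the path at ωB97M-V/def2-TZVP//B3LYP-D3(BJ)/def2-SVP in the gas phase.

Verdicts, item by item. On the climb: the blind forecast of 22.0 kcal/mol for the barrier in electronic energy above the minimum at the reactant end of the path at ωB97M-V/def2-TZVP//B3LYP-D3(BJ)/def2-SVP in the gas phase came out 10.1 kcal/mol too low. On the forming bond: the blind forecast of 2.05 Å for C9-C4 at the transition state came out 0.30 Å too long. On the breaking bond: the forecast of 1.90 Å for C9-C3 came out 0.08 Å too long, which counts as a hit. On the place of the saddle point: the blind forecast that the transition state would be central holds: the saddle point is central.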